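The bonds to be made and broken are named by the labels of `NC/N=[N:2]/C=[CH2:4]>>[H]/[C-:4]=C/[NH+:2]=N/CN`: N2-H4 forms and C4-H4 breaks. What changes in this step is this: a hydrogen-nitrogen bond forms and a carbon-hydrogen bond breaks; the class of this step holds steps that start from one molecule, taken from two public data sets and computed anew, that share one pattern of such changes with it. In the steps of one class the same bonds change and the same ones share an atom; the members have at most 9 non-hydrogen atoms. The reactant `[CH2:4]=C/[N:2]=N/CN` is an open chain, and its backbone holds a nitrogen-nitrogen double bond. N2 is one end of that double bond; it carries no hydrogen and is joined by a single bond to the inner carbon of a vinyl group. C4 is the outer carbon of that vinyl group, a methylene end that holds H4 and one further hydrogen. The other nitrogen of the double bond bears a methylene carbon, and that carbon bears a primary amino group. The reactant carries no formal charge. H4 is the atom shared by the two changing bonds, and C4 and N2 stand one carbon apart in the chain, joined through the inner vinyl carbon. The product `[H]/[C-:4]=C/[NH+:2]=N/CN` has the new bond N2-H4 at N2, which now bears a formal positive charge, while C4 holds one hydrogen and bears a formal negative charge. Barriers from the minimum at the reactant end of the path, in electronic energy, in the gas phase, on geometries optimised at B3LYP-D3(BJ)/def2-SVP. -0.4 kcal/mol: by so much this step's barrier moves from M06-2X/def2-TZVP, 70.3 kcal/mol, to ωB97M-V/def2-TZVP, 69.9 kcal/mol. Of its class 223 steps are computed alike: for them that move has a median of -1.2 kcal/mol, and eight of ten lie between -2.5 kcal/mol and 0.0 kcal/mol: this step lies inside that span. Here the allowance outweighs the class's median move, -1.2 kcal/mol; the barrier at ωB97M-V/def2-TZVP of a next step computed alike is estimated by its barrier at M06-2X/def2-TZVP with the class's median added, give or take 1.3 kcal/mol: eight of ten or more of the counted steps lay inside. Taken as it is, this step's barrier at M06-2X/def2-TZVP misses the one at ωB97M-V/def2-TZVP by 0.4 kcal/mol; once the median is added the distance is 0.8 kcal/mol (the sum: 69.1 kcal/mol): within the allowance; for this one step adding the median widens the miss. This step is itself among the 223 steps counted.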